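`CC(C)[C:4]1([Se@@:9](C)=[O:7])CC[CH2:3]1`

How much does the barrier of this step differ from one level of theory to the next?

Good question, and we begin with the drawing, before any number. The reactant has a four-membered carbon ring. One ring carbon, C4, carries an isopropyl group and a selenium atom, Se9. That selenium bears a methyl group and a doubly bonded oxygen, O7. Beside C4 in the ring stands C3, a methylene carbon, and one of its hydrogens is H3. The step as drawn is `CC(C)[C:4]1([Se@@:9](C)=[O:7])CC[CH2:3]1>>CC(C)[C:4]1=[CH:3]CC1.C[Se:9][OH:7]`.

Now read across the arrow. H3-O7 forms, H3-C3 breaks and C4-Se9 breaks, while C3-C4 rises to a double bond and Se9-O7 drops to a single bond. The hydrogen has moved from carbon to oxygen, and the selenium has left the ring as part of a second molecule. The step drawn here, read from left to right, is a selenoxide syn elimination.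

The saddle point and the minima on both sides were optimised at B3LYP-D3(BJ)/def2-SVP, and every other level is a single point on those geometries. How high is the barrier at the geometry's own level? What do M06-2X/6-31G(d) and ωB97X-D/def2-TZVP give for this same saddle point? The level is B3LYP-D3(BJ)/def2-SVP in the gas phase, the energies are given in electronic energy and a barrier is counted from the reactant at its lowest located minimum, unless something else is named.

Take the shifts one level at a time. With B3LYP-D3(BJ)/def2-SVP as the reference, M06-2X/6-31G(d)//B3LYP-D3(BJ)/def2-SVP gives a barrier, counted from the reactant at its lowest located minimum, that is 6.6 kcal/mol higher, in electronic energy in the gas phase. For the remaining single-point level, with B3LYP-D3(BJ)/def2-SVP as the reference, ωB97X-D/def2-TZVP//B3LYP-D3(BJ)/def2-SVP gives a barrier, counted from the reactant at its lowest located minimum, that is 8.3 kcal/mol higher, in electronic energy in the gas phase.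

As for the barriers themselves, the barrier in electronic energy above the reactant at its lowest located minimum in the gas phase, always with the saddle point and the minima on both sides as optimised at B3LYP-D3(BJ)/def2-SVP, comes to 18.5 kcal/mol at B3LYP-D3(BJ)/def2-SVP, 25.1 kcal/mol at M06-2X/6-31G(d) and 26.8 kcal/mol at ωB97X-D/def2-TZVP.

One question stays open: where do the two sides of the reaction lie relative to each other? For the two sides, the calculation has a 5.3 kcal/mol reaction energy between the separate, relaxed molecules of the two sides, in electronic energy at B3LYP-D3(BJ)/def2-SVP in the gas phase. Then comes a 4.2 kcal/mol reaction energy between the separate, relaxed molecules of the two sides, in electronic energy at M06-2X/6-31G(d)//B3LYP-D3(BJ)/def2-SVP in the gas phase. The third figure is a 5.1 kcal/mol reaction energy between the separate, relaxed molecules of the two sides, in electronic energy at ωB97X-D/def2-TZVP//B3LYP-D3(BJ)/def2-SVP in the gas phase.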